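Let us put on the board what the forecaster could see, and what not. It had the two drawn structures, the list of bonds that change, the level of theory and the medium. It had no number from any calculation.

The reactant is `[H]/N=[CH:9]\[C:3](C)(C)[C:6](N)=[CH2:1]` and the product is `[H]/N=[CH:9]\[CH2:1][C:6](N)=[C:3](C)C`. In the reactant C9, the carbon of the imine group, is bonded to C3, which also bears two methyl groups and is bonded to C6. C6 carries the amino group and is double-bonded to the methylene carbon C1. Between the two pictures C3-C9 breaks and C1-C9 forms. C1-C6 drops to a single bond and C6-C3 rises to a double bond. So the imine carbon changes places from one terminus of a three-carbon unit to the other, and the four reacting atoms C9, C3, C6 and C1 make up a ring of four at the transition state.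

Now the forecast. The forecaster pictured a single bridged transition state, in which C9 would be bound to both C3 and C1. The forecaster reasoned that the departing imine fragment could take up negative charge, with part of it going to nitrogen. It reasoned that the three-carbon unit left over could carry positive charge with help from the amino group on C6. Such charge separation was expected to bring the barrier below that of a plain shift of a carbon of this kind. The forecaster thought that the two methyl groups on C3 would weaken C3-C9 and would support positive charge at C3. Both changing bonds were expected to be long at the transition state. The forecaster argued that the product should lie below the reactant, so that C3-C9 would be the shorter of the two. Overall the forecaster judged that the transition state would be central.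

We turn to the geometry of the saddle point. The calculation gives 1.97 Å for C3-C9 and 1.97 Å for C1-C9 at the transition state. For anything beyond distances we need a convention: charges are IAO charges and bond orders are Wiberg bond orders in the IAO basis, at B3LYP-D3(BJ)/def2-SVP on the data set's geometries. With it the calculation gives a C3-C9 bond order of 0.44 at the transition state and a C1-C9 bond order of 0.48. On the share of its change for each bond: C3-C9 has made 55% of its change in bond order, and C1-C9 has made 47% of its change in bond order. For the two bonds inside the three-carbon unit the calculation gives a C1-C6 bond order of 1.18 and a C6-C3 bond order of 1.15. The charges on the reacting carbons come out as a charge of 0.09 e on C9, a charge of -0.41 e on C1 and a charge of -0.06 e on C3.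

Next we ask how high the saddle point stands, and here a word on the energies is due: what follows is electronic energy at B3LYP-D3/TZVP in the gas phase wherever nothing else is named, with each barrier counted from the reactant as the data set optimised it on its own. The energies are the RGD1 data set's own, at B3LYP-D3/TZVP; the set assigned the saddle point to this reaction with a trained classifier and reports no path followed from it at a DFT level; bond orders and charges are ours, at B3LYP-D3(BJ)/def2-SVP on the data set's geometries. The data set lists this step in the opposite direction: the side told here as the reactant is the one that it lists as the product, and the barrier told here is counted from the data set's own energies of the saddle point and of that side. For the step as we have drawn it the calculation gives a 60.1 kcal/mol barrier in electronic energy at B3LYP-D3/TZVP in the gas phase (above the reactant as the data set optimised it on its own). Between the two sides it gives a reaction energy of -3.0 kcal/mol in electronic energy at B3LYP-D3/TZVP in the gas phase (between the molecules of the two sides, each as the data set optimised it on its own). For the way back it gives a 63.1 kcal/mol reverse barrier in electronic energy at B3LYP-D3/TZVP in the gas phase (above the product as the data set optimised it on its own).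

Now we go through the items one by one. On the breaking bond: the blind forecast of 2.15 Å for C3-C9 at the transition state is 0.18 Å longer than the calculated value. On the forming bond: the forecast of 2.35 Å for C1-C9 is 0.38 Å longer than the calculated value. On the position of the transition state: the blind forecast that the transition state would be central holds: the transition state is central. On the barrier: the blind forecast of 33.0 kcal/mol for the barrier in electronic energy at B3LYP-D3/TZVP in the gas phase (above the reactant as the data set optimised it on its own) lies 27.1 kcal/mol under the calculated value.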